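A sceptic starts with what can be checked before any bond is touched: the frontier orbitals of the two molecules. Partner A is `C[C:5]1=[CH:8][CH:7]=[C:6](c2cccnc2)[CH2:3][CH2:13]1`, which bears H13, C3, H3, C5, C6, C7, C8 and C13, and partner B is `[CH:11]#[CH:12]`, which bears C11 and C12. Partner A has the HOMO of partner A at -5.6 eV at B3LYP-D3(BJ)/def2-SVP and the LUMO of partner A at -1.5 eV at B3LYP-D3(BJ)/def2-SVP. Partner B has the HOMO of partner B at -8.0 eV at B3LYP-D3(BJ)/def2-SVP and the LUMO of partner B at 1.0 eV at B3LYP-D3(BJ)/def2-SVP. Which occupied level stands closest to which empty one across the pair? The gap from the HOMO of partner A to the LUMO of partner B at B3LYP-D3(BJ)/def2-SVP, 6.5 eV, and the gap from the HOMO of partner B to the LUMO of partner A at B3LYP-D3(BJ)/def2-SVP, 6.4 eV, are about the same.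

For the atoms, the drawing comes next: `C[C:5]1=[CH:8][CH:7]=[C:6](c2cccnc2)[CH2:3][CH2:13]1.[CH:11]#[CH:12]>>C[c:5]1[cH:8][cH:7][c:6](-c2cccnc2)[cH:3][cH:13]1.[CH2:11]=[CH2:12]`. The step drawn here, read from left to right, is a transfer of two hydrogens from a cyclohexadiene to an alkyne, drawn as one step.

Partner A is a six-membered ring with a methyl group on C5 and a pyridyl group on C6. The ring holds the double bonds C5-C8 and C7-C6, and its two saturated carbons, C3 and C13, are bonded to each other. C3 bears H3 and C13 bears H13, and each of these carbons keeps one further hydrogen. Two bonds break, H3-C3 and C13-H13, and two form, H3-C11 and H13-C12. Partner B offers the triple bond C11-C12, which ends as a double bond. The ring of partner A ends as a benzene ring carrying both groups.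

That drawing leaves much open. Does the path pass through one saddle point with nothing between? Do H3 and H13 leave at one pace, or does one hydrogen run ahead of the other? Which partner gives electrons?

Lengths are the plainest thing to ask for. The bonds that must break begin as H3-C3 measuring 1.11 Å at the reactant end of the path and C13-H13 measuring 1.10 Å. At the transition state the optimised structure has H3-C11 at 1.51 Å and H13-C12 at 1.51 Å and H3-C3 at 1.25 Å and C13-H13 at 1.26 Å at the transition state. The new bonds end as H3-C11 measuring 1.09 Å at the product end of the path and H13-C12 measuring 1.09 Å.

A second measure belongs beside the lengths. By bond order is meant the Wiberg bond order in the IAO basis, by charge the IAO charge, at B3LYP-D3(BJ)/def2-SVP. How far has each bond come at the saddle point? H3-C11 has made 33% of its change in bond order at the transition state, and H13-C12 has made 34% of its change in bond order. H3-C3 has made 35% of its change in bond order, and C13-H13 has made 37% of its change in bond order. The four forming and breaking bonds have made 35% of their change in bond order on average.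

Does one hydrogen run ahead, then? At the transition state, H3-C11, H13-C12, H3-C3 and C13-H13 are about equally far along. Along the path H13-C12 and H3-C11 change together, and along the path C13-H13 and H3-C3 change together. The calculation assigns this point a synchronicity of 0.98 at the transition state. And the shape of the path, with the place of the saddle point on it? The path has a single stage, and this is an early transition state.

The question of the electrons now has its answer in charge. Partner A has given up 0.11 e of charge at the transition state, and partner B has taken up 0.11 e of charge at the transition state.

What remains is the height of the climb and where the step ends. Unless something else is named, barriers are counted from the complex of the two partners and given in electronic energy, in the gas phase, at ωB97M-V/def2-TZVP//B3LYP-D3(BJ)/def2-SVP. The calculation finds a 36.3 kcal/mol barrier in electronic energy above the complex of the two partners at ωB97M-V/def2-TZVP//B3LYP-D3(BJ)/def2-SVP in the gas phase. The step ends with a reaction energy that comes to -48.2 kcal/mol in electronic energy between the minima at the two ends of the path at ωB97M-V/def2-TZVP//B3LYP-D3(BJ)/def2-SVP in the gas phase.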